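Question: which bonds change in the step `CN1[C:4](C)([CH3:6])[C@H:5]1[CH3:8]>>CN([C:4](C)=[CH2:6])[CH:5]=[CH2:8].[H][H]`, and what does its barrier come to? The ring in which the bonds change stands at the saddle point and holds six atoms: H6, C6, C4, C5, C8 and H8. A class here gathers steps in which the same bonds change; in this step a hydrogen-hydrogen bond forms, a carbon-carbon bond breaks, two carbon-hydrogen bonds break and two carbon-carbon single bonds become double bonds; its fellow members are steps that start from one molecule, from two public data sets, recomputed here. Of a structure only the changing bonds, and which of them have an atom in common, decide on membership; 8 non-hydrogen atoms is the largest member's size. The reactant is an aziridine, a three-membered ring of one nitrogen and the carbons C4 and C5. The nitrogen bears a methyl group. C4 bears two methyl carbons, C6 and a second one that carries no label. C5 bears one hydrogen and the methyl carbon C8. The hydrogens that react stand on these outer carbons: H6 on C6 and H8 on C8. C5-C4, the ring bond between the two substituted carbons, breaks, and the ring opens there. C6-H6 and C8-H8 break as well, and H8-H6 forms, which gives a hydrogen molecule. C8-C5 rises to a double bond, and C4-C6 rises to a double bond. The organic product has no ring: C5 now bears one hydrogen and the methylene end C8, and C4 bears the unlabelled methyl group and the methylene end C6. Both barriers count from the minimum at the reactant end of the path, at B3LYP-D3(BJ)/def2-SVP, with geometries and harmonic frequencies of that level, as an ideal gas at 298.15 K and 1 atm; in this class one molecule passes through the saddle point. To the electronic barrier are added the changes in zero-point energy and thermal enthalpy and the entropy term, which is minus the temperature times the change in entropy. For this step the calculation gives 68.9 kcal/mol in electronic energy and 63.9 kcal/mol in free energy: its correction is -5.0 kcal/mol. Over 32 counted steps of the class: a median correction of -7.0 kcal/mol, -8.3 kcal/mol to -5.2 kcal/mol for four in five; this step's correction lies over that range. To estimate a further step of this class, take 7.0 kcal/mol off its electronic barrier and expect to be within 1.8 kcal/mol, as for at least four in five counted steps. On this step the rule predicts 61.9 kcal/mol, the calculation finds 63.9 kcal/mol, 2.0 kcal/mol away, outside the margin. On the same geometries the more reliable ωB97M-V/def2-TZVP gives this step an electronic barrier of 77.5 kcal/mol.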